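Which groups sit on the atoms that react? The reaction as drawn is `C[C:5]#[N+:8][O-:3].CC(=O)/[CH:7]=[CH:2]/N(C)C>>CC(=O)[C@@H:7]1[C:5](C)=[N:8][O:3][C@H:2]1N(C)C`.

The step drawn here, read from left to right, is a 1,3-dipolar cycloaddition of a nitrile oxide to an alkene.

What does the nitrile oxide bring? In `C[C:5]#[N+:8][O-:3]` a methyl group sits on C5, and a triple bond joins C5 to N8. N8 carries a formal positive charge. It is bonded to O3, a terminal atom with a formal negative charge. The chain of three atoms has C5 at one end and O3 at the other.

What does the alkene bring? In `CC(=O)/[CH:7]=[CH:2]/N(C)C` a double bond joins C7 and C2, and each of these atoms bears one hydrogen. An acetyl group sits on C7, attached through its carbonyl carbon. A dimethylamino group sits on C2, attached through its nitrogen. These two groups are drawn trans across the double bond.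

Which atoms pair up? The carbon end of the nitrile oxide, C5, pairs with C7, the atom with the acetyl group. The oxygen end, O3, pairs with C2, the atom with the dimethylamino group. Two bonds form: C5-C7 and O3-C2.

What happens to the multiple bonds? C5-N8 drops to a double bond, and C7-C2 drops to a single bond. The formal charges on N8 and O3 are absent from the drawn product.

What is new in the product? The structure `CC(=O)[C@@H:7]1[C:5](C)=[N:8][O:3][C@H:2]1N(C)C` has a five-membered ring in which oxygen and nitrogen are neighbours. C7 keeps its acetyl group and C2 its dimethylamino group, and each of these two carbons is now drawn as a stereocentre.

B3LYP-D3(BJ)/def2-SVP, gas phase, for energies, geometries and harmonic frequencies alike; in this class two molecules meet at the saddle point, and both barriers count from the separated molecules. The energy that vibrations keep at absolute zero, the zero-point energy, differs between starting point and saddle point: that difference is added. A correction of +1.1 kcal/mol leads from 5.1 kcal/mol in electronic energy to 6.2 kcal/mol with zero-point energy. In the 1,460 reactions counted for this class the median correction is +0.8 kcal/mol, four in five from +0.2 kcal/mol to +1.2 kcal/mol. Among these reactions a correction of +0.8 kcal/mol brought the electronic barrier to the one with zero-point energy, within a margin of 0.6 kcal/mol, in at least four cases in five. 5.1 kcal/mol plus 0.8 kcal/mol makes 5.9 kcal/mol; computed: 6.2 kcal/mol; the gap, 0.3 kcal/mol, lies inside the margin.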